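A: Here is the step as drawn: `c1c(cc(cc1)C(=O)C)-c1n2c(nc1)ccc(NC[CH:7]1CC1)n2.[N:3]1(C(=O)c2c(C1=O)cccc2)[O:2]>>c1(cccc(c1)C(C)=O)-c1cnc2n1nc(cc2)NC[C:7]1CC1.c1cccc2C([N:3]([OH:2])C(c21)=O)=O`

B: What can be read off the left side?

A: H7 sits on C7, a carbon of a three-membered ring, and C7 also carries a methylene joined to the amine nitrogen. O2 sits on N3 of the imide as the oxyl oxygen. On the right, the former H7 is bonded to O2 and C7 is the radical carbon.

B: What kind of step is it?

A: This is a hydrogen atom transfer to the phthalimide N-oxyl radical.

B: What did the forecast make of that?

A: The forecaster was shown the drawings, the bonds that change, the method and what was asked, and no number. It reasoned that the phthalimide oxyl would be a fairly weak abstractor, because the oxygen-hydrogen bond it makes should be only moderately strong.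

B: And the bond under attack?

A: The forecaster judged C7-H7 unusually strong, since it expected high s character in the exocyclic bonds of a three-membered ring. It expected the radical at C7 to stay bent, without real delocalisation. The forecaster thought the amine nitrogen and the remote heteroaryl and acetyl groups would help only slightly.

B: Where did that leave the barrier?

A: The forecaster concluded that the step should be clearly uphill. It expected the intrinsic barrier for transfer between oxygen and carbon to add to that. It also expected some binding between the partners to be lost at the transition state.

B: And the geometry?

A: An uphill step should have a late, product-like transition state. The forecaster pictured H7 closer to O2 than to C7, with C7-H7 stretched substantially and H7-O2 fairly short.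

B: On to the calculation, then. What are its terms?

A: For what follows, gas-phase electronic energy is meant, counted from the partners' complex. OrbMol v2 (a neural network potential) provided energies and geometries. The potential approximates ωB97M-V with def2-TZVPD. Each electronic energy includes a correction from a small network taught on related steps at the potential's target DFT level.

B: How do the two sides compare in energy?

A: This step carries a 21.9 kcal/mol reaction energy from one end of the path to the other, where the products lie together as one complex.

B: How high is the climb?

A: The calculation arrives at a barrier that comes to 28.3 kcal/mol. The blind guess of 25.0 kcal/mol for the barrier came out 3.3 kcal/mol too low. The barrier counts from a single conformer and arrangement of the partners, and a lower one may exist.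

B: Now the structures. What about the imide nitrogen and its oxygen?

A: The optimised structures have an N3-O2 separation of 1.25 Å in the path's first minimum, N3-O2 measuring 1.33 Å in the transition structure and N3-O2 measuring 1.36 Å at the path's product end.

B: The bond that breaks?

A: The reactant has C7-H7 at 1.08 Å at the path's reactant end, and the saddle point has C7-H7 at 1.36 Å in the transition state. The guess of 1.34 Å for C7-H7 came out 0.02 Å too short.

B: And the bond that forms?

A: The product has H7-O2 measuring 0.98 Å at the end of the path, and the saddle point has H7-O2 measuring 1.16 Å in the transition state. The guess of 1.17 Å for H7-O2 came out 0.01 Å too long. Zero-point energy is missing from the electronic energies, and a hydrogen moves in this step.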